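`[H]/[N:9]=[CH:3]/OC.N[CH:7](O)[OH:6]`

Start with the ring of the reacting atoms at the saddle point, and draw it on the board as you go: six atoms, which you walk round as C3, H7, C7, O6, H6 and N9, and then back to C3. Where do these atoms come from? C3 and N9 are the doubly bonded pair of `[H]/[N:9]=[CH:3]/OC`. The other four belong to `N[CH:7](O)[OH:6]`, in which C7 carries H7 and O6 carries H6.

What has to change? Count it off with me. C7-H7 breaks and O6-H6 breaks, so two bonds are lost. H7-C3 forms and H6-N9 forms, so two bonds are new. In the same step, C7-O6 rises to a double bond and C3-N9 drops to a single bond. You finish with `NC(=O)O` and `COCN`.

Where was this saddle point found? It was optimised at B3LYP-D3(BJ)/def2-SVP, and so were the minima on both sides. Every other level you meet today is a single point on those geometries. Keep in mind, when you read a barrier in a paper, that it is a barrier at some level. So here are the questions for this one saddle point. How far does the number differ from level to level? And what becomes of the reaction energy?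

Let us fix our ground for the energies. What follows is electronic energy at B3LYP-D3(BJ)/def2-SVP in the gas phase wherever nothing else is named, with each barrier counted from the separated molecules.

Take the shifts now, one level at a time. What if you keep the basis set of the geometry's own level? Going from B3LYP-D3(BJ)/def2-SVP to B3LYP/def2-SVP//B3LYP-D3(BJ)/def2-SVP, in electronic energy in the gas phase, raises the barrier, counted from the separated molecules, by 5.5 kcal/mol. And if the basis set changes as well? Going from B3LYP-D3(BJ)/def2-SVP to M06-2X/def2-TZVP//B3LYP-D3(BJ)/def2-SVP, in electronic energy in the gas phase, raises the barrier, counted from the separated molecules, by 11.1 kcal/mol. And the remaining level, with that same basis set? Going from B3LYP-D3(BJ)/def2-SVP to ωB97M-V/def2-TZVP//B3LYP-D3(BJ)/def2-SVP, in electronic energy in the gas phase, raises the barrier, counted from the separated molecules, by 11.0 kcal/mol.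

Those were the shifts. What are the barriers themselves? Here they are, in the same order of levels, with the geometry's own level at the head. On the geometries optimised at B3LYP-D3(BJ)/def2-SVP, the saddle point's and those of the minima on both sides, the barrier in electronic energy above the separated molecules in the gas phase comes to 21.2 kcal/mol at B3LYP-D3(BJ)/def2-SVP, 26.6 kcal/mol at B3LYP/def2-SVP, 32.3 kcal/mol at M06-2X/def2-TZVP and 32.2 kcal/mol at ωB97M-V/def2-TZVP.

Now look at the two ends of the step, the separate reactants and the separate products, and leave the saddle point aside. Where do the two sides stand in energy? For the step as a whole, the calculation arrives at a reaction energy in electronic energy between the separate, relaxed molecules of the two sides at B3LYP-D3(BJ)/def2-SVP in the gas phase that comes to -25.7 kcal/mol. Next in the same order stands a reaction energy in electronic energy between the separate, relaxed molecules of the two sides at B3LYP/def2-SVP//B3LYP-D3(BJ)/def2-SVP in the gas phase that comes to -26.1 kcal/mol. Then you have a reaction energy in electronic energy between the separate, relaxed molecules of the two sides at M06-2X/def2-TZVP//B3LYP-D3(BJ)/def2-SVP in the gas phase that comes to -21.6 kcal/mol. The list closes with a reaction energy in electronic energy between the separate, relaxed molecules of the two sides at ωB97M-V/def2-TZVP//B3LYP-D3(BJ)/def2-SVP in the gas phase that comes to -22.5 kcal/mol.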